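`F[Si:2](F)(F)[CH2:3]/[CH:5]=[CH:6]/c1cccnc1`

Start with C3 and C6 as drawn. C3 is a methylene carbon that carries the trifluorosilyl group through Si2, and it is joined to C5, which is double-bonded to C6. C6 carries one hydrogen and a pyridine ring. The silicon has nothing on it but its three fluorines and C3. So the silicon group starts at one end of a three-carbon chain, and the ring sits at the other end. The reaction as drawn is `F[Si:2](F)(F)[CH2:3]/[CH:5]=[CH:6]/c1cccnc1>>F[Si:2](F)(F)[C@@H:6](c1cccnc1)[CH:5]=[CH2:3]`.

As drawn, from left to right, this step is a 1,3-silyl shift of an allylsilane.

Si2-C6 forms and Si2-C3 breaks. C3-C5 rises to a double bond and C5-C6 drops to a single bond. In the product, C6 holds silicon, the pyridine ring, a hydrogen and the new vinyl group, and it is a stereocentre as drawn.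

Before anyone plans around this step, a few questions need asking. How high is the barrier? From which point on the energy profile is it counted? Does the figure move when the method changes and the structures stay put? Does it move in a solvent? And where does the step end?

The level is ωB97M-V/def2-TZVP//B3LYP-D3(BJ)/def2-SVP in the gas phase and the energies are given in electronic energy, unless something else is named; a barrier is counted from the reactant at its lowest located minimum.

For moving silicon from C3 to C6, the calculation finds a barrier of 48.0 kcal/mol in electronic energy above the reactant at its lowest located minimum at ωB97M-V/def2-TZVP//B3LYP-D3(BJ)/def2-SVP in the gas phase.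

A chemist can also start counting somewhere else. The path itself begins at a minimum on the reactant side, and from that point the climb comes out as a barrier of 47.5 kcal/mol in electronic energy above the minimum at the reactant end of the path at ωB97M-V/def2-TZVP//B3LYP-D3(BJ)/def2-SVP in the gas phase.

Now the method, with the structures held fixed. Keeping the structures of the saddle point and of the minima on both sides as B3LYP-D3(BJ)/def2-SVP gave them, the barrier in electronic energy above the reactant at its lowest located minimum in the gas phase is 47.6 kcal/mol at B3LYP-D3(BJ)/def2-SVP, 47.0 kcal/mol at M06-2X/6-311+G(d,p), 46.4 kcal/mol at M06-2X/6-31G(d), 45.9 kcal/mol at PBE0-D3(BJ)/def2-TZVP and 48.0 kcal/mol at ωB97M-V/def2-TZVP.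

Take the others one at a time against the method that produced the structures. Set against B3LYP-D3(BJ)/def2-SVP, M06-2X/6-311+G(d,p)//B3LYP-D3(BJ)/def2-SVP moves the barrier, counted from the reactant at its lowest located minimum, by 0.6 kcal/mol, which counts as about the same, both in electronic energy in the gas phase. Next, set against B3LYP-D3(BJ)/def2-SVP, M06-2X/6-31G(d)//B3LYP-D3(BJ)/def2-SVP lowers the barrier, counted from the reactant at its lowest located minimum, by 1.2 kcal/mol, both in electronic energy in the gas phase. Then, set against B3LYP-D3(BJ)/def2-SVP, PBE0-D3(BJ)/def2-TZVP//B3LYP-D3(BJ)/def2-SVP lowers the barrier, counted from the reactant at its lowest located minimum, by 1.7 kcal/mol, both in electronic energy in the gas phase.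

Two solvents, each treated in two ways, come last. With the first solvent, the barrier, counted from the reactant at its lowest located minimum, falls by 1.7 kcal/mol on the way from the gas phase into a conductor-like polarizable continuum model of acetonitrile, at B3LYP-D3(BJ)/def2-SVP, in electronic energy. In the second treatment of that solvent, the barrier, counted from the reactant at its lowest located minimum, falls by 1.8 kcal/mol on the way from the gas phase into the SMD (solvation model based on density) continuum model of acetonitrile, at B3LYP-D3(BJ)/def2-SVP, in electronic energy. Turning to the other solvent, the barrier, counted from the reactant at its lowest located minimum, moves by 0.9 kcal/mol, which counts as about the same, on the way from the gas phase into a conductor-like polarizable continuum model of toluene, at B3LYP-D3(BJ)/def2-SVP, in electronic energy. In its second treatment, the barrier, counted from the reactant at its lowest located minimum, moves by 0.3 kcal/mol, which counts as about the same, on the way from the gas phase into the SMD (solvation model based on density) continuum model of toluene, at B3LYP-D3(BJ)/def2-SVP, in electronic energy.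

That leaves the far end of the path. The step ends at a reaction energy of 5.6 kcal/mol in electronic energy between the minima at the two ends of the path at ωB97M-V/def2-TZVP//B3LYP-D3(BJ)/def2-SVP in the gas phase. The method behind the structures gives a reaction energy of 6.0 kcal/mol in electronic energy between the minima at the two ends of the path at B3LYP-D3(BJ)/def2-SVP in the gas phase.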